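`[CH:3]#[N+:9][O-:5].CN(C)/[CH:8]=[CH:7]/C=O`

Begin with the ring of five reacting atoms at the saddle point, and find its atoms, C3, N9, O5, C8 and C7, in the reaction as drawn: `[CH:3]#[N+:9][O-:5].CN(C)/[CH:8]=[CH:7]/C=O>>CN(C)[C@@H:8]1[O:5][N:9]=[CH:3][C@H:7]1C=O`. What does each molecule bring to that ring? The small molecule `[CH:3]#[N+:9][O-:5]` brings a chain of three atoms: C3, which carries one hydrogen, then N9, then O5. C3 is triple-bonded to N9, N9 bears a formal plus charge and O5 a formal minus charge. The other molecule, `CN(C)/[CH:8]=[CH:7]/C=O`, brings the two carbons of its double bond. C8 carries the dimethylamino group, and C7 carries the aldehyde group.

Which end meets which? Read it off the product, `CN(C)[C@@H:8]1[O:5][N:9]=[CH:3][C@H:7]1C=O`: C3 is joined to C7, and O5 is joined to C8. So two new bonds form, C3-C7 and O5-C8, and a five-membered ring closes. Walk round that ring and you pass O5, N9, C3, C7 and C8, then come back to O5.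

What becomes of the multiple bonds? C7-C8 drops to a single bond. C3-N9 is drawn triple in the reactant and double in the product. Do N9 and O5 keep their formal charges? They do not: in the product as drawn, neither bears one. Does any atom leave? None does: every atom of both reactants stands in the product, and the aldehyde group and the dimethylamino group now sit on neighbouring ring carbons, C7 and C8. Each of those two carbons carries one hydrogen and is a stereocentre as drawn. Note the shape: at the calculation's saddle point, the aldehyde's carbonyl group is s-trans to the reacting C7-C8 double bond.

How high is the climb to that saddle point? Each number in a solvent rests on single points at the gas-phase geometries, in electronic energy at B3LYP-D3(BJ)/def2-SVP, and is set against the gas phase; the barrier is counted from the complex of the two partners; up to 0.5 kcal/mol counts as about the same. The calculation finds a barrier of 18.9 kcal/mol in the gas phase. The conductor-like model lowers the barrier by 1.1 kcal/mol in acetonitrile and lowers it by 0.6 kcal/mol in toluene. SMD lowers the barrier by 1.6 kcal/mol in acetonitrile and lowers it by 0.6 kcal/mol in toluene. The conductor-like model and SMD lie within 0.5 kcal/mol of each other in the barrier, for each solvent. The charges are IAO charges. The labelled atoms are C3, N9 and O5 of the small molecule and C7 and C8, the two carbons of the double bond in the other; at these atoms C3-C7 and O5-C8 form, C7-C8 drops to a single bond, and C3-N9 passes from triple to double as drawn. At the transition state the labelled atoms bear 0.21 e less charge, signs aside, than at the reactant end of the path. Of every 100 steps computed alike whose labelled atoms bear over 0.10 e less charge, signs aside, at the transition state, acetonitrile in the conductor-like model lowers the barrier in 31, leaves it about the same in 36 and raises it in 33: this step is one of the 31 with the lower barrier; in SMD acetonitrile lowers this step's barrier.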